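Ask of `F[C:1][F:4].CC[C:8]#[C:5]C1OCCO1>>CC[C:8]1=[C:5](C2OCCO2)[C@@:1]1(F)[F:4]` which bonds have to be made, and you get C1-C8 and C1-C5. As drawn, from left to right, this step is an addition of a singlet carbene to an alkyne (a cyclopropene forms). And which bonds have to be broken? None, as drawn: no atom leaves its partner here. What are you looking at on the left? One molecule is difluorocarbene, in which C1 carries two fluorines, F4 among them, and no other atom. The other is an alkyne, with its triple bond between C8 and C5. C8 bears an ethyl group. C5 bears a dioxolane ring, attached through the carbon that stands between the two ring oxygens. That ring has five members: two oxygens and three carbons. And what do you find on the right? You find one molecule, a cyclopropene, whose ring is made up of C1, C5 and C8. C8-C5, a triple bond on the left, is a double bond on the right, and it still carries the ethyl group at C8 and the dioxolane ring at C5. What surrounds C1 in the product? Four neighbours: its two fluorines, C5 and C8.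

Reaction energies are differences between the separate, relaxed molecules of the two sides; electronic energies in the gas phase are used throughout; one set of geometries, optimised at B3LYP-D3(BJ)/def2-SVP, serves both levels. This step's reaction energy is -55.0 kcal/mol at B3LYP/def2-SVP and -59.4 kcal/mol at B3LYP-D3(BJ)/def2-SVP; the shift is -4.4 kcal/mol. Within the class, over 239 counted steps, shifts run from -7.8 kcal/mol to -3.3 kcal/mol in eight cases of ten, with a median of -4.7 kcal/mol; this step, one of those counted, lies inside that span. With a further step of this class in hand, the class's rule gives that step's reaction energy at B3LYP-D3(BJ)/def2-SVP as the one at B3LYP/def2-SVP less 4.7 kcal/mol, usually to within 3.1 kcal/mol (how far that span reaches from its median); it is the shift's spread that the margin measures: how near either level comes to the true value is another matter. For this step the rule yields -55.0 kcal/mol less 4.7 kcal/mol, that is -59.7 kcal/mol; the calculation at B3LYP-D3(BJ)/def2-SVP has -59.4 kcal/mol; the difference, 0.3 kcal/mol, is inside the margin.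

How often such an estimate holds was counted on some computed cases of the class; for further cases it may hold less often.

On the same geometries the more reliable ωB97M-V/def2-TZVP gives this step a reaction energy of -52.6 kcal/mol.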